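`CC[C:1]#[N+:8][CH-:7]/[CH:4]=[N:6]/C`

The one bond that has to be made is C1-N6, and no bond is drawn as broken: `CC[C:1]#[N+:8][CH-:7]/[CH:4]=[N:6]/C>>CC[c:1]1[n:8][cH:7][cH:4][n:6]1C`. On the left stands an open chain. C1 carries the ethyl group and is joined by a triple bond to N8, which bears the formal positive charge. N8 is bonded to C7, which bears the formal negative charge and is joined to C4, and C4 is joined by a double bond to N6, which carries the methyl group. The two ends of this chain, C1 and N6, are the atoms that meet. On the right, the chain has become a five-membered ring, and both formal charges are gone. The ethyl group stays on C1 and the methyl group on N6. C7-C4 gains double-bond character, while C1-N8 and C4-N6 give up bond order. The step drawn here, read from left to right, is a ring closure of a C-imidoyl nitrile ylide to an imidazole.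

How high is the saddle point that separates the open chain from the ring? From which point on the path is that height counted? And how far does the number move when the same structures go to other levels?

Any answer has to name its terms. Here the level is ωB97M-V/def2-TZVP//B3LYP-D3(BJ)/def2-SVP in the gas phase, energies are told in electronic energy and a barrier is measured from the reactant at its lowest located minimum, save where something else is named. For this step the calculation arrives at a barrier that comes to 1.4 kcal/mol in electronic energy above the reactant at its lowest located minimum at ωB97M-V/def2-TZVP//B3LYP-D3(BJ)/def2-SVP in the gas phase.

The step has one reactant molecule, so no separated partners enter the count. The path also has a minimum at its reactant end, and that point is a second place to start. Counted from it, the step shows a barrier that comes to 1.4 kcal/mol in electronic energy above the minimum at the reactant end of the path at ωB97M-V/def2-TZVP//B3LYP-D3(BJ)/def2-SVP in the gas phase.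

The next question concerns the method applied to those structures. Level after level on the same structures (the saddle point and the minima on both sides, from B3LYP-D3(BJ)/def2-SVP), the barrier in electronic energy above the reactant at its lowest located minimum in the gas phase reads 2.1 kcal/mol at B3LYP-D3(BJ)/def2-SVP, 3.1 kcal/mol at B3LYP/6-31G(d), 2.5 kcal/mol at M06-2X/6-31G(d), 2.3 kcal/mol at ωB97X-D/def2-TZVP and 1.4 kcal/mol at ωB97M-V/def2-TZVP. Each value can also be read as a shift against the level that produced the geometries. Going from B3LYP-D3(BJ)/def2-SVP to B3LYP/6-31G(d)//B3LYP-D3(BJ)/def2-SVP, in electronic energy in the gas phase, moves the barrier, counted from the reactant at its lowest located minimum, by 1.0 kcal/mol: the two values count as about the same. The second comparison runs the same way: going from B3LYP-D3(BJ)/def2-SVP to M06-2X/6-31G(d)//B3LYP-D3(BJ)/def2-SVP, in electronic energy in the gas phase, moves the barrier, counted from the reactant at its lowest located minimum, by 0.4 kcal/mol: the two values count as about the same. The third comparison closes the series: going from B3LYP-D3(BJ)/def2-SVP to ωB97X-D/def2-TZVP//B3LYP-D3(BJ)/def2-SVP, in electronic energy in the gas phase, moves the barrier, counted from the reactant at its lowest located minimum, by 0.2 kcal/mol: the two values count as about the same.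

That leaves the product end of the path, the ring `CC[c:1]1[n:8][cH:7][cH:4][n:6]1C`, where N6 is bonded to C1 and the methyl group remains on N6. The step carries a reaction energy that comes to -58.3 kcal/mol in electronic energy between the minima at the two ends of the path at B3LYP-D3(BJ)/def2-SVP in the gas phase. The path ends on a reaction energy that comes to -65.7 kcal/mol in electronic energy between the minima at the two ends of the path at ωB97M-V/def2-TZVP//B3LYP-D3(BJ)/def2-SVP in the gas phase.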